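Which bonds have to be made and broken in `C[Si](C)(C)C[C:5](/[CH:7]=[C:8](/C)[O:1][SiH3:6])=[O:9]>>C[Si](C)(C)C/[C:5](=[CH:7]/[C:8](C)=[O:1])[O:9][SiH3:6]`, and what does each reacting atom bear as drawn?

As drawn, from left to right, this step is a 1,5-shift of a silyl group between the two oxygens of a silyl enol ether of a 1,3-dicarbonyl compound.

The bond O9-Si6 forms and the bond O1-Si6 breaks. In the reactant, `C/[C:8](=[CH:7]/[C:5](=[O:9])C[Si](C)(C)C)[O:1][SiH3:6]`, Si6 carries three hydrogens and is bonded to O1, and it has no bond to O9. O1 stands on C8, which also carries a methyl group and is doubly bonded to C7. C7 carries one hydrogen, stands between C8 and C5, and is singly bonded to C5. C5 is a carbonyl carbon, doubly bonded to O9. Its remaining substituent is a trimethylsilylmethyl group, a methylene carbon joined to a silicon with three methyl groups. The two oxygens are linked by the chain O1, C8, C7, C5, O9, which holds three carbons.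

Four other bonds change along that chain. C5-C7 rises to a double bond, and C8-O1 rises to a double bond. O9-C5 drops to a single bond, and C7-C8 drops to a single bond. No bond within the methyl group on C8 or within the trimethylsilylmethyl group on C5 changes, and Si6 keeps its three hydrogens.

What is new in the product, `C[C:8](=[O:1])/[CH:7]=[C:5](/C[Si](C)(C)C)[O:9][SiH3:6]`, is a silyl enol ether unit at the other end of the chain: O9 now bears Si6, and C5 bears O9 beside the trimethylsilylmethyl group. C8 is now a ketone carbon, with O1 as its carbonyl oxygen and the methyl group beside it.

Counted from the reactant at its lowest located minimum; in this class one molecule passes through the saddle point; all at B3LYP-D3(BJ)/def2-SVP, geometries and harmonic frequencies too, as an ideal gas at 298.15 K and 1 atm. A Gibbs free energy of activation adds to the electronic barrier the changes in zero-point energy, thermal enthalpy and, times minus the temperature, entropy. A correction of +0.1 kcal/mol leads from 4.3 kcal/mol in electronic energy to 4.4 kcal/mol in free energy. The entropy term alone comes to +0.8 kcal/mol: a single molecule keeps its translation and nearly all its rotation on the way to the saddle point. 106 reactions of the class are counted: their median correction is +1.2 kcal/mol, and four of five run from +0.4 kcal/mol to +2.2 kcal/mol; here it lies under that range. What to try on a further reaction of the class: add 1.2 kcal/mol, allow a margin of 1.0 kcal/mol; at least four cases in five stayed inside that. This reaction's own sum, 5.5 kcal/mol, misses the computed 4.4 kcal/mol by 1.1 kcal/mol: outside the margin.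

How often such an estimate holds was counted on some computed cases of the class; for further cases it may hold less often.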